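Start with the groups around the reacting atoms in this reaction: `C[C:6](=[O:8])[N:2](c1ccncc1)[Si:4](C)(C)C>>C/[C:6]([O:8][Si:4](C)(C)C)=[N:2]\c1ccncc1`. As drawn, from left to right, this step is a 1,3-shift of a silyl group from nitrogen to oxygen. What sits on N2 in the reactant? Three groups: the trimethylsilyl group through Si4, a pyridine ring bonded through the ring carbon opposite the ring nitrogen, and the acetyl group through C6. And what do you see at C6? It bears a methyl group, a double bond to O8 and a single bond to N2. You are looking at an amide whose nitrogen carries silicon. O8 is bonded to C6 alone. Which bonds change? Si4-N2 breaks and Si4-O8 forms. N2-C6 rises to a double bond, and C6-O8 drops to a single bond. What is new in the product? O8 now links C6 to silicon, and N2 bears just C6 and the pyridine ring. Electronic energies in the gas phase, barriers from the reactant at its lowest located minimum; both levels on geometries from B3LYP-D3(BJ)/def2-SVP. This step's barrier reads 16.7 kcal/mol at B3LYP-D3(BJ)/def2-SVP and 16.4 kcal/mol at B3LYP-D3(BJ)/def2-TZVP, a move by -0.3 kcal/mol. For that change the class's median is -0.5 kcal/mol over 185 steps computed alike; eight of ten lie between -0.9 kcal/mol and -0.2 kcal/mol; this step lies inside that span. Take the barrier at B3LYP-D3(BJ)/def2-SVP of a next step computed alike and add the median of its class; the barrier at B3LYP-D3(BJ)/def2-TZVP should lie within 0.4 kcal/mol of that: it held in eight of ten or more of these steps. Two distances for this step: 0.3 kcal/mol between its barriers at B3LYP-D3(BJ)/def2-SVP and at B3LYP-D3(BJ)/def2-TZVP as they stand, 0.2 kcal/mol once the median is added (16.2 kcal/mol): the latter is within the allowance. This step is one of the 185 steps counted.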